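Which bonds have to be made and broken in `C[Si](C)(C)CC[c:1]1[n:4][n:5][n:8](C)[n:3]1>>C[Si](C)(C)CC[C:1]#[N+:3][N-:8]C.[N:5]#[N:4]`? The step drawn here, read from left to right, is a loss of dinitrogen from a 2-substituted tetrazole to a nitrile imine. Two bonds break, C1-N4 and N8-N5, and the drawing makes no new bond between atoms that were apart. What does the reactant look like? You have a ring of five atoms, with C1 joined to N3 and N4, N4 joined to N5, N5 joined to N8, and N8 joined to N3. What sits at the reacting atoms? C1 carries a chain of two methylene groups that ends at a silicon atom with three methyl groups. N8 carries a methyl group. N3, N4 and N5 carry no substituent. Where do the atoms end up? N4 and N5 leave as dinitrogen, `[N:5]#[N:4]`, and you draw N5-N4 there as a triple bond. The other product is the open chain `C[N-:8][N+:3]#[C:1]CC[Si](C)(C)C`. In it you draw C1-N3 as a triple bond, N3 bears the formal positive charge, and N8 bears the formal negative charge. The geometries are those optimised in the gas phase, and a solvent model enters by single-point energies on them; barriers are told in electronic energy, at B3LYP-D3(BJ)/def2-SVP; a barrier is counted from the reactant at its lowest located minimum. The barrier of this step is 45.1 kcal/mol in the gas phase, 46.6 kcal/mol in a conductor-like polarizable continuum model of toluene: a change of +1.5 kcal/mol. With 274 steps of this class counted, the median shift of the barrier is +1.7 kcal/mol; eight of ten lie between +0.6 kcal/mol and +2.0 kcal/mol; this step belongs to those counted and lies within that span. With a further step of the class in view, the barrier in the conductor-like model of toluene is estimated as the one in the gas phase plus 1.7 kcal/mol, plus or minus 1.1 kcal/mol, the span's greatest distance from the median; the margin speaks of the shift alone and leaves open whether the continuum model is right; at 1.1 kcal/mol the margin is over half of the median's 1.7 kcal/mol: the rule says which way the barrier shifts rather than how far. Taking this step as the case, 45.1 kcal/mol plus 1.7 kcal/mol is 46.8 kcal/mol; in the conductor-like model of toluene the calculation finds 46.6 kcal/mol, a distance of 0.2 kcal/mol, inside the margin; without the 1.7 kcal/mol of the rule the gap is 1.5 kcal/mol.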